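Let us read the board as drawn, `COC(=O)[c:8]1c(=O)o[cH:3][cH:2][cH:6]1.FC(F)(F)[CH:4]=[CH2:5]>>COC(=O)[C@@:8]12C(=O)O[C@@H:3]([CH:2]=[CH:6]1)[CH2:5][C@H:4]2C(F)(F)F`. C8 carries the ester group and stands next to the lactone carbonyl. C3 stands next to the ring oxygen, and C2 and C6 link it to C8 around the ring. On the alkene, C4 carries the trifluoromethyl group and C5 is the methylene end. As drawn, from left to right, this step is a Diels-Alder reaction of a 2-pyrone with an alkene. Two bonds form, C8-C4 and C3-C5. C4-C5 drops to a single bond, C6-C2 rises to a double bond, and C8-C6 and C2-C3 drop to single bonds.

What would one expect from these structures alone? The forecaster reasoned, mistakenly, that the ester and the carbonyl would make C8 the electrophilic end of the ring unit, when in fact they make the far end, C3, the electrophilic one. It thought, also mistakenly, that the ring oxygen would make C3 the electron-rich end, though that oxygen gives π density to C2 and C8 instead. The forecaster argued that the trifluoromethyl group would pull density from C4 and leave C5 as the site for an electron-rich partner to attack. On that reasoning, C3 should pair with C5, and C3-C5 should change before C8-C4. The forecaster judged both partners to be electron-poor and expected no strong drive between them. It reasoned that giving up the character of the pyrone ring would add to the cost, so the barrier should be that of a somewhat sluggish reaction. The transition state should be central, and the path should run in one stage.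

Now we walk the path from the reactant end. What follows is electronic energy at B3LYP-D3(BJ)/def2-SVP in the gas phase wherever nothing else is named, with each barrier counted from the complex of the two partners. Bond orders are Wiberg bond orders in the IAO basis and charges are IAO charges. Our eyes go to C8-C4 and C3-C5. At 25% of the stretch of the path in which the bonds change the electronic energy at B3LYP-D3(BJ)/def2-SVP in the gas phase is 17.7 kcal/mol above the complex of the two partners, with C8-C4 at 2.54 Å (bond order 0.12), C3-C5 at 2.36 Å (0.16).

Where does the transition state lie? The transition state lies at 47% of the stretch of the path in which the bonds change. The blind forecast that the transition state would be central does not hold: judged by how far the bond changes have come, the transition state is early.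

For the height of the saddle point the calculation gives a barrier of 25.6 kcal/mol in electronic energy above the complex of the two partners at ωB97M-V/def2-TZVP//B3LYP-D3(BJ)/def2-SVP in the gas phase, and next to it a barrier of 23.0 kcal/mol in electronic energy above the complex of the two partners at B3LYP-D3(BJ)/def2-SVP in the gas phase. The blind forecast of 26.0 kcal/mol for the barrier in electronic energy above the complex of the two partners at B3LYP-D3(BJ)/def2-SVP in the gas phase came out 3.0 kcal/mol too high.

Do C3-C5 and C8-C4 change together or one after the other? C3-C5 reaches half of its change at 50% of the stretch of the path in which the bonds change, and C8-C4 reaches half of its change at 58% of that stretch. The blind forecast that C3-C5 would change before C8-C4 along the path has the numbers leaning for it: they put C3-C5 ahead, though not by enough on every measure for a firm call.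

On the shape of the profile, the forecast that the path would run in one stage holds: the path runs in one stage.

Next we return to C8-C4 and C3-C5. At 98% of the stretch of the path in which the bonds change the electronic energy at B3LYP-D3(BJ)/def2-SVP in the gas phase is 7.7 kcal/mol below the complex of the two partners, with C8-C4 at 1.80 Å (bond order 0.84), C3-C5 at 1.56 Å (0.96). At 98% of that stretch the path is not yet at its end: the energy there lies 11.5 kcal/mol above the minimum at the product end of the path. For the whole path we have a reaction energy in electronic energy between the minima at the two ends of the path at B3LYP-D3(BJ)/def2-SVP in the gas phase that comes to -19.2 kcal/mol.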